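Bonds to make and break in `COc1cccc[c:7]1[O:3]/[C:4](C)=[N:8]/C>>COc1cccc[c:7]1[N:8](C)[C:4](C)=[O:3]`: C7-N8 forms and C7-O3 breaks, and the benzene ring moves from oxygen to nitrogen in doing so. The molecule on the left is an imidate, so let me get its atoms straight. C4 is the hub: it has a single bond to O3, a double bond to N8 and a methyl group on it. N8 carries a methyl group of its own. O3 links C4 to C7, which is a carbon of the benzene ring. The ring carbon right next to C7 bears a methoxy group; the other four ring carbons bear hydrogen. Read along the bonds, C7, O3, C4 and N8 make a chain of four atoms, with the ring at one end and the methyl-bearing nitrogen at the other, and the new bond joins the two ends of that chain. The molecule on the right is an amide: O3-C4 rises to a double bond, C4-N8 drops to a single bond, and N8 now bears C7, C4 and its methyl group.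

This reaction's class has a card (a summary in numbers, counted over reactions of one class), which rests on 54 reactions of our own computing; each is, as drawn, a Chapman rearrangement; without exception they start from an imidate with an aromatic ring on its oxygen and a carbon group on its nitrogen. At ωB97M-V/def2-TZVP//B3LYP-D3(BJ)/def2-SVP in the gas phase, all energies are electronic; a barrier counts from the minimum at the reactant end of the path. On the card the middle eight tenths of the barriers run from 39.5 kcal/mol to 46.8 kcal/mol, around a median of 44.4 kcal/mol. For a member left out, the estimate by the others' median lies 2.8 kcal/mol from its calculated barrier on the mean; it comes within two kcal/mol for 39% of the members. Without this reaction in the count the card's median, its estimate, is 44.4 kcal/mol. The barrier that the calculation finds for this reaction is 42.3 kcal/mol. Held against the range that eight in ten of the card's barriers fill, this barrier lies inside it. Estimate and calculation lie 2.1 kcal/mol apart, the estimate too high; on the mean the card errs by 2.8 kcal/mol, so this miss is the smaller. At the saddle point, in eight of ten of the card's reactions C7-N8 measures between 1.80 Å and 1.93 Å; the card's estimate is 1.89 Å, the calculated length 1.83 Å; in eight of ten of the card's reactions C7-O3 measures between 1.68 Å and 1.82 Å; the card's estimate is 1.78 Å, the calculated length 1.70 Å.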